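In the reactant `CS[C:3](=[S:5])[O:6][c:9]1cccc(C(F)(F)F)c1`, the central carbon C3 bears a methylsulfanyl group, a double bond to the sulfur S5 and a single bond to the oxygen O6. O6 has a second single bond, to the ring carbon C9. The ring is a benzene ring of six carbons with one trifluoromethyl group on it. That group stands meta to C9, and the two ring carbons ortho to C9 each carry a hydrogen. The product `CS[C:3]([S:5][c:9]1cccc(C(F)(F)F)c1)=[O:6]` is an isomer of the reactant: a carbonyl compound in which C3 bears two sulfur atoms, one carrying the methyl group and the other, S5, carrying the aryl ring. As drawn, from left to right, this step is a 1,3 shift of an aryl group from oxygen to sulfur in O-aryl thiono compounds.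

On the product side, C9-S5 is the new bond, and C9-O6 is lost. C9 is a ring carbon with no hydrogen; its substituent is O6 on the left of the arrow and S5 on the right. In the same step, O6-C3 rises to a double bond and C3-S5 drops to a single bond. S5 is a terminal atom in the reactant, with C3 as its one partner, and O6 is a terminal atom in the product, with C3 as its one partner. C3 carries no hydrogen on either side.

A reaction energy is the difference between the reactant and the product, each at its lowest located minimum; the comparison is of electronic energies in the gas phase; the geometries come from B3LYP-D3(BJ)/def2-SVP and stay the same at both levels. This step's reaction energy is -13.7 kcal/mol at M06-2X/def2-TZVP and -14.8 kcal/mol at ωB97M-V/def2-TZVP, a shift of -1.1 kcal/mol. Within the class, over 253 counted steps, the shift has a median of -1.2 kcal/mol, eight of ten from -1.5 kcal/mol to -1.1 kcal/mol; this step, one of those counted, lies at the upper end of that span. On a further step of the class, take 1.2 kcal/mol off the value at M06-2X/def2-TZVP, and the result estimates that step's reaction energy at ωB97M-V/def2-TZVP, usually to within 0.3 kcal/mol, as far as that span reaches from the median; the margin is on the shift between the two levels alone, not on how accurate either level is. Worked on this step, -13.7 kcal/mol less 1.2 kcal/mol makes -14.9 kcal/mol, where ωB97M-V/def2-TZVP gives -14.8 kcal/mol; the difference, 0.1 kcal/mol, is inside the margin; the rule aside, 1.1 kcal/mol separates the value at M06-2X/def2-TZVP from the value at ωB97M-V/def2-TZVP.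

How often such an estimate holds was counted on some computed cases of the class; for further cases it may hold less often.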